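Start at the reactant end of the path, before any bond has started to change. As drawn, the whole step runs `[BH3-:6][NH3+:3].CCC[CH:2]=[O:1]>>[BH2:6][NH2:3].CCC[CH2:2][OH:1]`. As drawn, from left to right, this step is a transfer of two hydrogens from an amine borane to a carbonyl group.

What are the two molecules at this end? The first is the amine borane, in which a single bond joins N3 to B6. N3 carries a formal plus charge and B6 a formal minus charge. Each of these atoms also bears three hydrogens: H3 is one of the three on N3, and H6 is one of the three on B6. The second molecule is butanal, an aldehyde of four carbons. Its carbonyl group is C2 doubly bonded to O1.

What sits on the reacting atoms? C2 bears one hydrogen and a straight propyl chain, and the methylene end of that chain stands next to C2. O1 is bonded to C2 alone. The amine borane holds no carbon at all: B6 and N3 are surrounded by hydrogens and by each other.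

Which bonds form? There are two. H3-O1 forms, and this puts the hydrogen from nitrogen on the carbonyl oxygen. H6-C2 forms, and this puts the hydrogen from boron on the carbonyl carbon.

Which bonds break? There are two here as well. H3-N3 breaks, and B6-H6 breaks. All four changes belong to the same step, and the drawn reaction shows no intermediate between its two sides.

What becomes of the carbonyl group? C2-O1 drops to a single bond. The product is an alcohol: C2 now bears two hydrogens, the former H6 and the one it had from the start, along with the propyl chain and O1, and O1 bears the former H3.

What remains of the amine borane? B6 and N3 are still joined on the product side as drawn. Each now bears two hydrogens, and the formal charges of the reactant are gone from both atoms, which leaves a neutral molecule beside the alcohol.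

At B3LYP-D3(BJ)/def2-SVP in the gas phase: electronic energies, counted from the complex of the two partners; a bond's progress is the share made of its change in Wiberg bond order between the path's two ends. 11.9 kcal/mol is the barrier, -13.5 kcal/mol the reaction energy. At the saddle point H3-O1 measures 1.33 Å (bond order 0.31), H6-C2 measures 1.42 Å (bond order 0.40), H3-N3 measures 1.16 Å (bond order 0.58) and B6-H6 measures 1.36 Å (bond order 0.54).

At the saddle point the four forming and breaking bonds have come 37% of their way on the mean; its class, 97 steps computed alike, has a median of 38%, with eight of ten from 35% to 41%: this step lies inside that span. Of these steps the half with a reaction energy of -15.3 kcal/mol or under has its saddle points at a median of 38%, the other half at 39%: within a point of each other: in this class the two halves do not part; this step is of the less downhill half. Its class beside two others computed alike, in the order of their median reaction energies; each gives that median and the median of how far the bonds have come at the saddle points: a Diels-Alder reaction with an alkyne as the dienophile, 78 steps: -54.9 kcal/mol, 29%; this step's class, 97 steps: -15.3 kcal/mol, 38%; an azide-tetrazole ring closure, 382 steps: +0.9 kcal/mol, 36%. Eight of ten or more of the steps of this step's class keep within 3 points of its median; allow for as much on a next step of the class. At the more reliable ωB97M-V/def2-TZVP the median reaction energy for the azide-tetrazole ring closure would be about -5 kcal/mol in place of +0.9 kcal/mol, so over half of the steps counted for it are downhill, not uphill.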